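The bonds that have to change in `C[C@:2]1(CC#N)[CH:3]=[CH:9][O:4]1>>C/[C:2](CC#N)=[CH:3]\[CH:9]=[O:4]` are O4-C2, O4-C9, C3-C2 and C9-C3. The step drawn here, read from left to right, is a four-electron ring opening of a 2H-oxete. The reactant holds a four-membered ring of one oxygen and three carbons, with one carbon-carbon double bond in it. The ring runs from C2 through C3, C9 and O4 and back to C2. The double bond lies between C3 and C9, and O4 is bound by single bonds to C9 and to C2. C2 is the saturated ring carbon and carries four neighbours: O4, C3, a methyl group and a cyanomethyl group. The configuration at C2 is specified in the drawing. C3 and C9 each carry one hydrogen outside the ring, and O4 carries no substituent. The cyano group stands one methylene away from C2, and none of its bonds is among those that change. The product is an open-chain unsaturated aldehyde and an isomer of the reactant. One connection is cut on the way there: O4-C2 breaks, and the ring opens at this bond. No pair of atoms that stands apart in the reactant is bonded in the product. The other three changes are changes of order between atoms that stay joined. O4-C9 rises to a double bond. C9 is then the aldehyde carbon, still with its hydrogen, and O4 is its carbonyl oxygen. C3-C2 rises to a double bond, and C9-C3 drops to a single bond. In the product C2 has three neighbours: C3, the methyl carbon and the methylene carbon of the cyanomethyl group. C2 thus stands at one end of the new carbon-carbon double bond with both of its groups, and C3 stands at the other end with its hydrogen and with C9. Along the reacting atoms the product reads C2, C3, C9, O4, with a double, a single and a double bond in turn. No hydrogen changes its atom, and neither structure carries a formal charge. Counted from the minimum at the reactant end of the path, the energies are electronic, at B3LYP-D3(BJ)/def2-SVP in the gas phase; how far a bond has come is measured by the share made of its change in Wiberg bond order from end to end of the path. The barrier comes to 27.5 kcal/mol, the reaction energy to -25.7 kcal/mol. At the saddle point O4-C2 measures 2.04 Å (bond order 0.45). There the breaking bond has come 53% of its way; in its class, 209 steps computed alike, the median is 48% and eight of ten lie between 45% and 57%: this step lies inside that span. These steps split at their median reaction energy, -27.6 kcal/mol: the more downhill half has its saddle points at a median of 48%, the other half at 50%: in this class the two halves do not part clearly; this step is of the less downhill half. Its class beside two others computed alike, in the order of their median reaction energies; each gives that median and the median of how far the bonds have come at the saddle points: 67 steps of the kind an allylboration of an aldehyde: -36.4 kcal/mol, 38%; this step's own class, 209 steps: -27.6 kcal/mol, 48%; 508 steps of the kind a [1,5]-sigmatropic hydrogen shift: -3.4 kcal/mol, 49%.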